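How far along its path does the saddle point of this step lie, how does that position go with the reaction energy, and where does the step stand among its like?

At the reactant end of the path, before any bond has started to change, there is one bicyclic molecule, and the step as drawn is `O=[C:9]1[C@@H:6]2[CH:7]=[C:8](C(F)(F)F)[C@H:11]([O:4]1)[CH:2]=[C:3]2c1cccs1>>O=[C:9]=[O:4].FC(F)(F)[c:8]1[cH:7][cH:6][c:3](-c2cccs2)[cH:2][cH:11]1`. As drawn, from left to right, this step is a retro-Diels-Alder loss of carbon dioxide from the bicyclic adduct of a 2-pyrone and an alkyne.

The reactant is `O=[C:9]1[O:4][C@@H:11]2[CH:2]=[C:3](c3cccs3)[C@H:6]1[CH:7]=[C:8]2C(F)(F)F`, and the two products are `O=[C:9]=[O:4]` and `FC(F)(F)[c:8]1[cH:7][cH:6][c:3](-c2cccs2)[cH:2][cH:11]1`. The reactant has two bridgehead carbons, C6 and C11, and each carries one hydrogen. Three bridges of two atoms each run between them, and any two of these bridges make a six-membered ring with the bridgeheads. One bridge is the lactone: C6 is bonded to the carbonyl carbon C9, C9 to the ring oxygen O4, and O4 to C11. A second bridge runs from C6 through C7 and C8 to C11, with a drawn double bond between C7 and C8. The third runs from C6 through C3 and C2 to C11, with a drawn double bond between C3 and C2.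

The groups stand on the alkene carbons. C8 bears the trifluoromethyl group and is bonded directly to C11, the bridgehead that holds the ring oxygen. C3 bears a thiophene ring, joined through the ring carbon next to sulfur, and is bonded directly to C6, the bridgehead that holds the carbonyl carbon. C7 and C2 each carry one hydrogen. Each bridgehead therefore has one alkene neighbour with a group on it and one with a hydrogen.

Two bonds break in this step: C6-C9 and C11-O4. Each joins a bridgehead to an end of the lactone bridge. That bridge leaves as a molecule of its own, and O4-C9 rises to a double bond. The six carbons left behind, C8, C7, C6, C3, C2 and C11, make one benzene ring in that sequence. C6-C7, C6-C3, C8-C11 and C11-C2 are drawn single in the reactant and gain double-bond character. C7-C8 and C3-C2 are drawn double in the reactant and become bonds of the benzene ring. In this ring the trifluoromethyl group on C8 and the thiophene ring on C3 stand para to each other, and C6 and C11 each keep their hydrogen.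

A bond's progress is the share made of its change in Wiberg bond order from end to end of the path; the energies, electronic, in the gas phase, at B3LYP-D3(BJ)/def2-SVP, count from the minimum at the reactant end of the path. 14.1 kcal/mol is the barrier, -52.1 kcal/mol the reaction energy. The saddle point in numbers: C6-C9 1.74 Å (bond order 0.66) and C11-O4 1.93 Å (bond order 0.44). The 372 steps of its class, computed alike, have a median of 39% for how far the two breaking bonds have come at the saddle point, and eight of ten lie between 36% and 41%; here it is 38% on the mean: this step lies inside that span. Cut in two at their median reaction energy, -53.4 kcal/mol, these steps stand so: the more downhill half has its saddle points at a median of 39%, the other half at 39%: within a point of each other: in this class the two halves do not part; this step is of the less downhill half. Three classes computed alike, in the order of their median reaction energies, each with that median and with the median of how far the bonds have come at its saddle points: this step's class, 372 steps: -53.4 kcal/mol, 39%; a [2,3]-sigmatropic rearrangement of an allylic sulfoxide or selenoxide (the Mislow-Evans type), 97 steps: -10.3 kcal/mol, 45%; a [2+2] cycloreversion of a 4-alkylidene beta-lactone to two ketenes, 54 steps: +24.5 kcal/mol, 57%. In 0 of every 100 steps of this step's class the bond that stands in C6-C9's place is further along at the saddle point than the one in C11-O4's, in 83 the other way round; in 17 the two are level or no call can be made; in this step C11-O4 is the further along. In this step's class the bonds have come within 3 points of the class's median in eight of ten or more of the steps: so much to allow for on a next step of the class. At the more reliable ωB97M-V/def2-TZVP the median reaction energy for the [2,3]-sigmatropic rearrangement of an allylic sulfoxide or selenoxide would be about -1 kcal/mol in place of -10.3 kcal/mol. In solution an allylic sulfoxide is as a rule more stable than its sulfenate, so that rearrangement usually runs slightly uphill.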